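The bonds to make and break can be read off the labels of `CC(=O)O[CH2:6][CH2:8][S@:1](C)=[O:3]>>CC(=O)O[CH:6]=[CH2:8].C[S:1][OH:3]`: H6-O3 forms, while H6-C6 and C8-S1 break.

The step drawn here, read from left to right, is a sulfoxide syn elimination.

On the left stands a single molecule, `CC(=O)O[CH2:6][CH2:8][S@:1](C)=[O:3]`, an acetate ester with a two-carbon chain on its single-bonded oxygen: C6 bears that oxygen, and C8 bears the sulfoxide sulfur S1. As drawn, S1 is a stereocentre and carries a methyl group. On the right stand two molecules, vinyl acetate, `[CH2:8]=[CH:6]OC(C)=O`, and methanesulfenic acid, `C[S:1][OH:3]`. The hydrogen H6 starts on C6, the carbon with the acetate oxygen, and ends on O3, the sulfoxide oxygen, which becomes the hydroxyl group of the acid. The break at C8-S1 separates the sulfur from the two-carbon chain, and the methyl group goes with the sulfur into the acid. C6-C8 rises to a double bond, the vinyl group of the ester, and S1-O3 drops to a single bond. The sulfur of the acid is drawn with no stereocentre.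

Everything here is at B3LYP-D3(BJ)/def2-SVP in the gas phase, the geometries and harmonic frequencies too; the class is one in which one molecule becomes two; each reaction energy is the difference between the separate, relaxed molecules of the two sides: what the product side has, less what the reactant side has. This step's reaction energy is 11.1 kcal/mol in electronic energy and 7.9 kcal/mol with zero-point energy: a correction of -3.2 kcal/mol. The correction is a change in zero-point energy, the energy that every vibration keeps even at absolute zero: one molecule ends as two, so some vibrations have turned into free motion, and the product side holds less zero-point energy. Taking every class together, over 8,144 computed steps in which one molecule becomes two, none larger than 24 non-hydrogen atoms, around a median of -3.8 kcal/mol, four in five of the corrections lie from -5.0 kcal/mol to -2.4 kcal/mol; so a step of no known class is estimated by its electronic reaction energy less 3.8 kcal/mol, with 1.4 kcal/mol as the margin. The 93 steps counted for this class have their median correction at -2.9 kcal/mol, and four in five of the corrections lie between -3.2 kcal/mol and -2.5 kcal/mol; this step's own correction lies at the lower end of that range. On a further step of the class the estimate of the reaction energy with zero-point energy is its electronic reaction energy less 2.9 kcal/mol, give or take 0.4 kcal/mol, that range's farthest reach from its median; the margins told here describe the correction's spread, not the reaction energy's accuracy. On this step the coarser rule gives 7.3 kcal/mol against 7.9 kcal/mol computed: 0.6 kcal/mol apart, inside the coarser rule's margin of 1.4 kcal/mol. With the class's median instead, 11.1 kcal/mol less 2.9 kcal/mol makes 8.2 kcal/mol, 0.3 kcal/mol away from the computed 7.9 kcal/mol, inside the class's margin of 0.4 kcal/mol; of the two the class's rule lands nearer.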